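`C=N/[C:5](O)=[CH:2]\[C:6](=[O:4])[NH2:9]`

I start with the ring in which the bonds change. At the saddle point the reacting atoms form a ring of four atoms: N9, C6, C2, C5. I check that against the structures. The reactant is `C=N/[C:5](O)=[CH:2]\[C:6](=[O:4])[NH2:9]`. N9 is the amino nitrogen of the amide group, bonded to C6. C6 is bonded to C2, and C2 to C5. That gives a chain of four atoms, and its two ends are N9 and C5.

Now the product, `C=N[C:5](O)([CH:2]=[C:6]=[O:4])[NH2:9]`. N9 sits on C5 there. So C5-N9 forms. C6-N9 breaks. The amino group has moved along the chain, from one end carbon to the other. C5-C2 drops to a single bond. C6-C2 rises to a double bond. C6 keeps O4 and is left with two double bonds, one on each side. C5 now carries four single bonds: to N9, to the hydroxyl oxygen, to the imine nitrogen and to C2.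

That settles the step. Next I need an energy, and first the convention: unless something else is named, an energy here is an electronic energy at B3LYP-D3(BJ)/def2-SVP in the gas phase, and a barrier is counted from the minimum at the reactant end of the path. The saddle point and the minima on both sides were optimised at B3LYP-D3(BJ)/def2-SVP. Every other level is a single point on those geometries.

What is open? How high is the barrier at each level? How many kilocalories does the number move when the level changes? How does the reaction energy come out at each of them?

Barriers come before anything else. I take the levels in the order of their names, and the calculation tells me that the barrier in electronic energy above the minimum at the reactant end of the path in the gas phase, always with the saddle point and the minima on both sides as optimised at B3LYP-D3(BJ)/def2-SVP, comes to 54.1 kcal/mol at B3LYP-D3(BJ)/def2-SVP, 54.4 kcal/mol at B3LYP/def2-SVP, 55.5 kcal/mol at M06-2X/def2-TZVP and 52.9 kcal/mol at ωB97M-V/def2-TZVP.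

Now the reaction energies, same order. The geometry's own level has a reaction energy of 26.7 kcal/mol in electronic energy between the minima at the two ends of the path at B3LYP-D3(BJ)/def2-SVP in the gas phase. Next comes a reaction energy of 27.1 kcal/mol in electronic energy between the minima at the two ends of the path at B3LYP/def2-SVP//B3LYP-D3(BJ)/def2-SVP in the gas phase. After that I read a reaction energy of 21.6 kcal/mol in electronic energy between the minima at the two ends of the path at M06-2X/def2-TZVP//B3LYP-D3(BJ)/def2-SVP in the gas phase. The fourth entry is a reaction energy of 20.2 kcal/mol in electronic energy between the minima at the two ends of the path at ωB97M-V/def2-TZVP//B3LYP-D3(BJ)/def2-SVP in the gas phase.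

Only now the shifts of the barrier. Set against B3LYP-D3(BJ)/def2-SVP, B3LYP/def2-SVP//B3LYP-D3(BJ)/def2-SVP moves the barrier, counted from the minimum at the reactant end of the path, by 0.3 kcal/mol, which counts as about the same, both in electronic energy in the gas phase. Set against B3LYP-D3(BJ)/def2-SVP, M06-2X/def2-TZVP//B3LYP-D3(BJ)/def2-SVP raises the barrier, counted from the minimum at the reactant end of the path, by 1.4 kcal/mol, both in electronic energy in the gas phase. Set against B3LYP-D3(BJ)/def2-SVP, ωB97M-V/def2-TZVP//B3LYP-D3(BJ)/def2-SVP lowers the barrier, counted from the minimum at the reactant end of the path, by 1.3 kcal/mol, both in electronic energy in the gas phase.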